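`C[Si](C)(C)O/[C:1](=[CH:6]/[O:5][C:3](C)=O)[C:4](C)=[O:7]>>C[Si](C)(C)O/[C:1]([CH:6]=[O:5])=[C:4](\C)[O:7][C:3](C)=O`

`CC(C)C/[C:1](=[CH:6]/[O:5][C:3](C)=O)[C:4](C)=[O:7]>>CC(C)C/[C:1]([CH:6]=[O:5])=[C:4](\C)[O:7][C:3](C)=O`

The two reactions drawn here belong to one class: read from left to right, each is a 1,5-shift of an acyl group between the two oxygens of an enol ester of a 1,3-dicarbonyl compound.

The single change between the two structures is the group on C1: a trimethylsiloxy group, bound to C1 through its oxygen, in the trimethylsiloxy member, and an isobutyl group, bound through its methylene carbon, in the isobutyl member. The rest of the two reactants is the same. Each has a carbon-carbon double bond between C1 and C6. C6 carries one hydrogen and O5, the ester oxygen of an acetyl group whose carbonyl carbon is C3. C1 also carries C4, a ketone carbon with a methyl group and the carbonyl oxygen O7. In both reactions O7-C3 forms and O5-C3 breaks. C4-C1 rises to a double bond and C1-C6 drops to a single bond. C6-O5 rises to a double bond and O7-C4 drops to a single bond. C1 is an atom of neither O7-C3 nor O5-C3; it lies two bonds from O5 and two from O7, through C6 and C4. The changed group therefore stands further off from the bonds that form and break. Each product is an aldehyde, with C6 and O5 as the formyl group on C1, and an enol ester at O7 on C4, which keeps its methyl group.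

Two barriers that lie 1.0 kcal/mol or less apart count as too close to call; either member's barrier starts from the reactant at its lowest located minimum; the geometries come from B3LYP-D3(BJ)/def2-SVP for both kinds of energy, the harmonic frequencies from the same level; the barriers are told at B3LYP-D3(BJ)/def2-SVP, in the gas phase, all of them; a free energy here means 298.15 K and an ideal gas at 1 atm for every molecule.

In electronic energy, the trimethylsiloxy member has a barrier of 18.6 kcal/mol and the isobutyl member one of 16.6 kcal/mol; between the two lies a gap of 2.0 kcal/mol, the isobutyl member being the lower.

In free energy one finds a barrier of 20.1 kcal/mol for the trimethylsiloxy member and of 17.1 kcal/mol for the isobutyl member: the two lie 3.0 kcal/mol apart, and the isobutyl member has the lower barrier.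

From electronic energy to free energy the trimethylsiloxy member's barrier moves by +1.5 kcal/mol and the isobutyl member's by +0.5 kcal/mol: the gap (the isobutyl member's barrier less the trimethylsiloxy member's) goes from -2.0 kcal/mol to -3.0 kcal/mol and so moves by 1.0 kcal/mol.

With 311 pairs of 235 reactions of this class counted, by size, the median move is 0.6 kcal/mol for a barrier and 0.4 kcal/mol for a gap, and eight gaps of ten move by 0.7 kcal/mol or less; counted over the 175 pairs whose gap is called in electronic energy: the same order in free energy in 148, the other order in none, too close to call in 27; this pair is among those counted.

As for a further pair of this class, what the gap is in electronic energy serves as the estimate in free energy, and 0.7 kcal/mol is what eight of ten keep within; a barrier by itself moves by 0.6 kcal/mol in the median, more than a gap (0.4 kcal/mol) but less than twice as far; what is counted is how the change of the kind of energy carries through a pair, not the error of the harmonic treatment.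

This pair's gap moves by 1.0 kcal/mol, beyond the 0.7 kcal/mol that eight of ten keep; and the order stands: the lower barrier is the isobutyl member's in electronic energy and in free energy.

How often such an estimate holds was counted on some computed cases of the class; for further cases it may hold less often.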